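The forecaster could see the drawn structures, the bonds that change, the level and the medium; it could see no number of the calculation. The step on the page is `N#CC[C:8]#[N+:4][S-:2].C[C:1](C)=[CH:6]C=O>>C[C:1]1(C)[C:8](CC#N)=[N:4][S:2][C@H:6]1C=O`.

The step drawn here, read from left to right, is a 1,3-dipolar cycloaddition of a nitrile sulfide to an alkene.

Partner A is `N#CC[C:8]#[N+:4][S-:2]`, which bears S2, N4 and C8, and partner B is `C[C:1](C)=[CH:6]C=O`, which bears C1 and C6. In partner A, N4 carries a positive formal charge and S2 a negative one, and C8 carries the cyanomethyl group. In partner B, C1 carries two methyl groups and C6 carries the aldehyde group. Two bonds form, C8-C1 and S2-C6, and C1-C6 drops to a single bond. C8-N4 is drawn as a triple bond on the left and as a double bond on the right. The product contains a five-membered ring. In the transition state of this path, the aldehyde's carbonyl group is s-cis to the reacting C1-C6 double bond.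

How long should the two new bonds be at the transition state? The forecaster reasoned that sulfur is large and that its bond to carbon is long, so S2-C6 should be the longer partial bond. It expected the methyl groups on C1 to push C8-C1 out somewhat.

How high should the barrier be? The forecaster reasoned that two molecules becoming one add an entropic cost to the electronic barrier. It judged that partner A should be reactive, and that the gem-dimethylated alkene should slow the step.

Where on the path should the transition state lie? The forecaster inferred from long bonds and a strongly exergonic step that it should lie early.

Now to the calculation, and first to the kind of path it traces. Along the path the bonds change in one stage. The saddle point has a single imaginary frequency of 345i cm-1, and of the stretching of the two forming bonds in the imaginary mode, C8-C1 makes up 84%.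

How long are the new bonds at that point? The optimised structure has a C8-C1 distance of 2.23 Å at the transition state. The forecast of 2.35 Å for C8-C1 was 0.12 Å too long, which counts as a hit.

At the sulfur end, the same structure has an S2-C6 distance of 2.80 Å. The forecast of 2.55 Å for S2-C6 was 0.25 Å too short. For scale, the finished ring has a C8-C1 distance of 1.54 Å at the product end of the path and an S2-C6 distance of 1.87 Å.

What does the climb to this structure cost? The level is ωB97M-V/def2-TZVP//B3LYP-D3(BJ)/def2-SVP in the gas phase and the energies are given in free energy (harmonic, 1 M), unless something else is named; a barrier is counted from the separated molecules. Across the whole step the calculation finds a reaction energy in free energy (harmonic, 1 M) between the separate, relaxed molecules of the two sides at ωB97M-V/def2-TZVP//B3LYP-D3(BJ)/def2-SVP in the gas phase that comes to -36.9 kcal/mol. Bending the partners into their saddle-point shapes has a price on each side: the electronic distortion energy of partner B at B3LYP-D3(BJ)/def2-SVP in the gas phase, 8.3 kcal/mol, is smaller than that of partner A, 14.2 kcal/mol. The two then meet with an electronic interaction energy of -20.0 kcal/mol between the two distorted partners at the transition state at B3LYP-D3(BJ)/def2-SVP in the gas phase. That structure carries a barrier of 2.6 kcal/mol in electronic energy above the separated molecules at B3LYP-D3(BJ)/def2-SVP in the gas phase.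

The figure for the step as a whole is a barrier of 20.8 kcal/mol in free energy (harmonic, 1 M) above the separated molecules at ωB97M-V/def2-TZVP//B3LYP-D3(BJ)/def2-SVP in the gas phase. The blind forecast of 24.0 kcal/mol for the barrier in free energy (harmonic, 1 M) above the separated molecules at ωB97M-V/def2-TZVP//B3LYP-D3(BJ)/def2-SVP in the gas phase was 3.2 kcal/mol too high.

Which partner gives and which one takes? Charges are IAO charges and bond orders are Wiberg bond orders in the IAO basis, at B3LYP-D3(BJ)/def2-SVP. Among the frontier orbitals, the gap from the HOMO of partner A to the LUMO of partner B at B3LYP-D3(BJ)/def2-SVP, 4.6 eV, is smaller than the gap from the HOMO of partner B to the LUMO of partner A at B3LYP-D3(BJ)/def2-SVP, 5.6 eV. At the saddle point, partner A has given up 0.05 e of charge at the transition state, and partner B has taken up 0.05 e of charge at the transition state. On the sulfur atom the path runs from S2 with a charge of -0.09 e at the reactant end of the path to S2 with a charge of 0.09 e at the transition state.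

What remains is how far the bonds have come. The saddle point has C8-C1 with a bond order of 0.30 and S2-C6 with a bond order of 0.20. Alongside them it has C8-N4 with a bond order of 2.14 and C1-C6 with a bond order of 1.49. C8-C1 has covered 31% of the way to its product bond order, and S2-C6 has covered 22% of the way to its product bond order. The pair shows a synchronicity of 0.83 at the transition state. The two forming bonds have made 26% of their change in bond order on average at the transition state. The blind forecast that the transition state would be early holds: the saddle point is early.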